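One bond has to be made and one broken in `C/[N:3]=[CH:2]/[CH:6]=[CH:8]\[O:9][C:5](=O)N1CCCC1>>C[N:3](/[CH:2]=[CH:6]\[CH:8]=[O:9])[C:5](=O)N1CCCC1`: N3-C5 forms and O9-C5 breaks. As drawn, from left to right, this step is a 1,5-shift of an acyl group from oxygen to nitrogen. The reactant is an open-chain imine and enol carbamate. In it, N3 carries a methyl group and a double bond to C2, C2 is joined by a single bond to C6, C6 has a double bond to C8, and C8 is bonded to O9, which links the chain to the carbonyl carbon C5. C2, C6 and C8 each carry one hydrogen, and C2 and O9 are drawn cis across the C6-C8 double bond. Beyond O9, C5 bears its carbonyl oxygen and the nitrogen of a pyrrolidine ring, a saturated five-membered ring of that nitrogen and four methylene groups. The product is a urea and an unsaturated aldehyde. Its N3 has three single bonds, to the methyl carbon, to C2 and to C5. N3-C2 drops to a single bond and C2-C6 rises to a double bond, with N3 and C8 drawn cis across it. C6-C8 drops to a single bond and C8-O9 rises to a double bond, the aldehyde group at the end of the chain. A reaction energy is the difference between the reactant and the product, each at its lowest located minimum; the energies are electronic, in the gas phase; only the level of the energy changes: the geometries are those of B3LYP-D3(BJ)/def2-SVP. At B3LYP-D3(BJ)/def2-SVP this step's reaction energy is -4.7 kcal/mol; at ωB97M-V/def2-TZVP it is -1.9 kcal/mol: the reaction energy shifts by +2.8 kcal/mol. In this class, with 156 steps counted, the shift has a median of +2.6 kcal/mol, eight of ten from +0.7 kcal/mol to +3.4 kcal/mol; this step, one of those counted, lies inside that span. As to a further step of the class, the reaction energy at ωB97M-V/def2-TZVP is estimated as the one at B3LYP-D3(BJ)/def2-SVP plus 2.6 kcal/mol; the margin is 1.9 kcal/mol (how far the span above reaches from its median); what the margin covers is the shift's spread among the counted steps, not the error of either level. On this step: -4.7 kcal/mol plus 2.6 kcal/mol gives -2.1 kcal/mol, where ωB97M-V/def2-TZVP gives -1.9 kcal/mol; the difference, 0.2 kcal/mol, is inside the margin.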